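Take a good look at this reaction before we say anything about it: `n1n(cc(c1Oc1cc(C(F)(F)F)ccc1)C(NC[C:6]#[CH:8])=O)C.c1(ccc(F)cc1)C[N:4]=[N+:7]=[N-:1]>>c1(cccc(c1)C(F)(F)F)Oc1nn(C)cc1C(=O)NC[c:6]1[cH:8][n:4]([n:7][n:1]1)Cc1ccc(cc1)F`.

At first sight the forecaster thought the alkyne unactivated. What lay behind that thought? The forecaster reasoned that a methylene group would separate the alkyne from the amide. It argued that the amide and the pyrazole ring should then exert only a mild inductive pull. The benzyl azide was thought to be an ordinary alkyl-type azide. The forecaster judged the fluorine on the benzyl ring too remote to matter.

What would you conclude about the barrier? The forecaster concluded that it should resemble that of a simple alkyl azide with a terminal alkyne. The forecaster pictured it mainly as the cost of bending the azide and the alkyne. Early bonding would repay that cost only in part. The forecaster expected contact between these large partners at the saddle point to trim the figure slightly.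

And the two forming bonds? The forecaster expected them to differ at the transition state. The forecaster reasoned that the substituted azide nitrogen N4 would carry the larger share of the azide's highest filled orbital. It reasoned that N4 would attack the terminal carbon C8 and that C8-N4 should be the shorter bond. The forecaster argued that the internal carbon C6 would meet the less nucleophilic end of the azide, so C6-N1 should be the longer one.

The reaction is a cycloaddition of an azide to a terminal alkyne that gives the 1,4-triazole. Now read the drawing itself. C8-N4 and C6-N1 are the two bonds that form. Count around the new ring in the product and you reach five atoms.

What does the calculation add? Both energies and geometries are those of OrbMol v2 (a neural network potential). The potential was trained to match ωB97M-V/def2-TZVPD. A small network taught on related steps at the potential's target DFT level corrected geometries and energies alike. One convention for you: energies are gas-phase electronic energy, measured from the separate molecules.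

How much energy separates the two sides? The calculation gives a -82.8 kcal/mol reaction energy between the isolated, relaxed molecules of both sides. How high is the barrier? This step has a barrier of 11.0 kcal/mol. The blind forecast of 18.0 kcal/mol for the barrier was 7.0 kcal/mol too high. The barrier is that of a single initial conformer.

Now stand at the transition state. Wiberg bond orders and charges were taken from GFN2-xTB. What has become of the alkyne and azide bonds? The structure there has C8-C6 with a bond order of 2.58 at the saddle, N4-N7 with a bond order of 1.47 and N7-N1 with a bond order of 2.07. The forming bonds show C8-N4 with a bond order of 0.26 and C6-N1 with a bond order of 0.27.

What distances do the new bonds reach? You find C8-N4 at 1.35 Å at the product end and C6-N1 at 1.36 Å at the path's end. Next comes C8-N4 at 2.15 Å in the transition state. The guess of 2.07 Å for C8-N4 proved 0.08 Å too short. Then comes C6-N1 at 2.13 Å at the saddle point. The forecast of 2.20 Å for C6-N1 turned out 0.07 Å too long.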